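In `CC/[N:4]=[CH:1]/[C:3](C(=O)OC)=[N+:9]=[N-:8]>>CC[n:4]1[cH:1][c:3](C(=O)OC)[n:9][n:8]1`, N4-N8 is the one bond to be made, and no bond is drawn as broken. The step drawn here, read from left to right, is a ring closure of an alpha-diazoimine to a 1,2,3-triazole. The molecule on the left is an open chain with no ring. An ethyl group sits on N4, the imine nitrogen, which is joined by a double bond to C1. C1 carries one hydrogen and is joined by a single bond to C3. C3 carries the methyl ester group and the diazo group, in which N9 is bonded to C3 and bears the formal positive charge, while the terminal atom N8 bears the formal negative charge. The molecule on the right is a neutral five-membered ring with the atoms N4, C1, C3, N9 and N8 in that order. Three ring atoms are nitrogens, and they stand in an unbroken row. N4 now has two ring bonds beside its ethyl group, while N9 and N8 carry no substituent and no formal charge. In a drawing of the ring with alternating single and double bonds, N4-C1 and C3-N9 drop to single bonds and C1-C3 rises to a double bond. The comparison is of electronic energies in the gas phase; the geometries come from B3LYP-D3(BJ)/def2-SVP and stay the same at both levels; by reaction energy is meant the difference between the reactant and the product, each at its lowest located minimum. This step's reaction energy is -18.1 kcal/mol at B3LYP-D3(BJ)/def2-SVP and -15.8 kcal/mol at B3LYP-D3(BJ)/def2-TZVP: a shift of +2.3 kcal/mol. Over 92 counted steps of this class, shifts run from +1.9 kcal/mol to +2.8 kcal/mol in eight cases of ten, with a median of +2.3 kcal/mol; among those counted, this step lies inside that span. For a further step in this class, the class's rule gives that step's reaction energy at B3LYP-D3(BJ)/def2-TZVP as the one at B3LYP-D3(BJ)/def2-SVP plus 2.3 kcal/mol, give or take 0.5 kcal/mol, as far as that span reaches from the median; what the margin covers is the shift's spread among the counted steps, not the error of either level. Worked on this step, -18.1 kcal/mol plus 2.3 kcal/mol makes -15.8 kcal/mol: the value at B3LYP-D3(BJ)/def2-TZVP, to the tenth.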